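A: In `c1ccc(C[C:3](=[O:1])[CH2:4][SiH3:9])nc1>>c1ccc(C[C:3]([O:1][SiH3:9])=[CH2:4])nc1`, Si9-O1 has to form and Si9-C4 has to break.

B: What else changes in the drawing?

A: C4-C3 rises to a double bond and C3-O1 drops to a single bond. The six-membered ring with its nitrogen is joined to C3 through a methylene group, and none of its bonds changes as drawn.

B: What class of step is that?

A: As drawn, from left to right, this step is a 1,3-shift of a silyl group from carbon to oxygen.

B: Where do the structures come from?

A: The saddle point and the minima on both sides were optimised at B3LYP-D3(BJ)/def2-SVP in gas phase. Every other level is a single point on those structures.

B: Then three things are open. How high is the saddle point above the reactant? How far does that number differ from level to level? And where does the product lie against the reactant at each level?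

A: One convention for all that comes: read every energy as electronic energy at B3LYP-D3(BJ)/def2-SVP in the gas phase unless the sentence names something else, and every barrier as measured from the reactant at its lowest located minimum. The geometry's own level yields a barrier of 33.7 kcal/mol in electronic energy above the reactant at its lowest located minimum at B3LYP-D3(BJ)/def2-SVP in the gas phase.

B: And with only the basis set changed?

A: That single point carries a barrier of 33.1 kcal/mol in electronic energy above the reactant at its lowest located minimum at B3LYP-D3(BJ)/6-31G(d)//B3LYP-D3(BJ)/def2-SVP in the gas phase.

B: A different functional on that basis set?

A: The calculation then arrives at a barrier of 32.5 kcal/mol in electronic energy above the reactant at its lowest located minimum at M06-2X/6-31G(d)//B3LYP-D3(BJ)/def2-SVP in the gas phase.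

B: And the third functional, with its two basis sets?

A: Its first single point carries a barrier of 34.8 kcal/mol in electronic energy above the reactant at its lowest located minimum at ωB97X-D/def2-SVP//B3LYP-D3(BJ)/def2-SVP in the gas phase. Its second brings a barrier of 32.7 kcal/mol in electronic energy above the reactant at its lowest located minimum at ωB97X-D/def2-TZVP//B3LYP-D3(BJ)/def2-SVP in the gas phase.

B: Now the reaction energies, in the same order.

A: We start from a reaction energy in electronic energy between the reactant and the product, each at its lowest located minimum at B3LYP-D3(BJ)/def2-SVP in the gas phase that comes to -3.2 kcal/mol. Next stands a reaction energy in electronic energy between the reactant and the product, each at its lowest located minimum at B3LYP-D3(BJ)/6-31G(d)//B3LYP-D3(BJ)/def2-SVP in the gas phase that comes to -1.9 kcal/mol. Then comes a reaction energy in electronic energy between the reactant and the product, each at its lowest located minimum at M06-2X/6-31G(d)//B3LYP-D3(BJ)/def2-SVP in the gas phase that comes to -4.2 kcal/mol. The third functional brings a reaction energy in electronic energy between the reactant and the product, each at its lowest located minimum at ωB97X-D/def2-SVP//B3LYP-D3(BJ)/def2-SVP in the gas phase that comes to -0.7 kcal/mol. Its second single point carries a reaction energy in electronic energy between the reactant and the product, each at its lowest located minimum at ωB97X-D/def2-TZVP//B3LYP-D3(BJ)/def2-SVP in the gas phase that comes to -3.6 kcal/mol.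

B: Back to the barrier: what separates each level from the geometry's own?

A: Taking the levels in the same order, in electronic energy in the gas phase, the change from B3LYP-D3(BJ)/def2-SVP to B3LYP-D3(BJ)/6-31G(d)//B3LYP-D3(BJ)/def2-SVP moves the barrier, counted from the reactant at its lowest located minimum, by 0.6 kcal/mol, which counts as about the same.

B: And the second functional?

A: For that single point, in electronic energy in the gas phase, the change from B3LYP-D3(BJ)/def2-SVP to M06-2X/6-31G(d)//B3LYP-D3(BJ)/def2-SVP lowers the barrier, counted from the reactant at its lowest located minimum, by 1.2 kcal/mol.

B: The third functional, on each basis set?

A: In electronic energy in the gas phase, the change from B3LYP-D3(BJ)/def2-SVP to ωB97X-D/def2-SVP//B3LYP-D3(BJ)/def2-SVP raises the barrier, counted from the reactant at its lowest located minimum, by 1.1 kcal/mol. On its other basis set, in electronic energy in the gas phase, the change from B3LYP-D3(BJ)/def2-SVP to ωB97X-D/def2-TZVP//B3LYP-D3(BJ)/def2-SVP moves the barrier, counted from the reactant at its lowest located minimum, by 1.0 kcal/mol, which counts as about the same.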